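`FC(F)(F)/[CH:2]=[CH:9]/[CH:5]=[CH2:4].C[C:8](C=O)=[CH2:7]`

How high is the barrier when the group on C2 of the diene is varied in its cycloaddition with the dienophile `[CH2:7]=[C:8](C)C=O`, and which other quantity changes from member to member?

The varied group stands on C2, a terminal carbon of the diene, and C4 at the other end of the chain C2, C9, C5, C4 carries hydrogen alone. On the dienophile, C8 bears a methyl group and a formyl group, and C7 is a bare methylene end. For the trifluoromethyl member the reaction as drawn is `FC(F)(F)/[CH:2]=[CH:9]/[CH:5]=[CH2:4].C[C:8](C=O)=[CH2:7]>>C[C@:8]1(C=O)[CH2:4][CH:5]=[CH:9][C@H:2](C(F)(F)F)[CH2:7]1`. Two bonds form, C4-C8 and C2-C7, and the six atoms C2, C9, C5, C4, C8 and C7 close a ring. C5-C9 rises to a double bond, while C4-C5, C9-C2 and C8-C7 each drop to a single bond.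

The members differ in the group on C2, which is itself a reacting carbon. The diene carries a trifluoromethyl group in `[CH2:4]=[CH:5]/[CH:9]=[CH:2]/C(F)(F)F`, a methyl group in `[CH2:4]=[CH:5]/[CH:9]=[CH:2]/C`, a nitro group in `[CH2:4]=[CH:5]/[CH:9]=[CH:2]/[N+](=O)[O-]`, a bromo group in `[CH2:4]=[CH:5]/[CH:9]=[CH:2]/Br`, a fluoro group in `[CH2:4]=[CH:5]/[CH:9]=[CH:2]/F`, a methylthio group in `[CH2:4]=[CH:5]/[CH:9]=[CH:2]/SC` and a methoxy group in `[CH2:4]=[CH:5]/[CH:9]=[CH:2]/OC`. As drawn, they sort by the atom bound to C2: carbon in the trifluoromethyl and methyl members, nitrogen in the nitro member, a halogen in the bromo and fluoro members, sulfur in the methylthio member and oxygen in the methoxy member.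

The forecaster reasoned that the electronic character of the group would dominate the barrier. It thought that a group raising the diene's highest occupied orbital would narrow the gap to the dienophile's lowest empty orbital and lower the barrier. The forecaster expected that a group pulling density out of the diene would raise the barrier. The forecaster expected that the methylthio group would give the lowest barrier, with the methoxy group next. It judged that the methyl group would land in the middle, with the bromo group and then the fluoro group above it. The forecaster expected that the trifluoromethyl group would raise the barrier clearly and that the nitro group would give the highest barrier of all.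

Now the numbers. Unless the sentence names something else, read every energy as electronic energy at ωB97M-V/def2-TZVP on geometries from B3LYP-D3(BJ)/def2-SVP in the gas phase and every barrier as measured from the separated molecules. The blind forecast that the barriers would rise in the order the methylthio member, the methoxy member, the methyl member, the bromo member, the fluoro member, the trifluoromethyl member and the nitro member does not hold: in rising order of the barrier in electronic energy above the separated molecules at ωB97M-V/def2-TZVP//B3LYP-D3(BJ)/def2-SVP in the gas phase: the fluoro member, 20.1 kcal/mol, and the nitro member, 20.1 kcal/mol, and the methyl member, 20.2 kcal/mol, and the trifluoromethyl member, 20.3 kcal/mol, and the methylthio member, 20.4 kcal/mol, and the bromo member, 20.6 kcal/mol, about the same; the methoxy member, 21.7 kcal/mol. The whole series spans a range of 1.6 kcal/mol between the lowest and the highest value of the barrier in electronic energy above the separated molecules at ωB97M-V/def2-TZVP//B3LYP-D3(BJ)/def2-SVP in the gas phase in the series.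

Does the reaction energy change along with the barrier? The calculation gives a reaction energy of -38.1 kcal/mol in electronic energy between the separate, relaxed molecules of the two sides at ωB97M-V/def2-TZVP//B3LYP-D3(BJ)/def2-SVP in the gas phase for the methoxy member. The methylthio diene comes to a reaction energy of -41.8 kcal/mol in electronic energy between the separate, relaxed molecules of the two sides at ωB97M-V/def2-TZVP//B3LYP-D3(BJ)/def2-SVP in the gas phase for the methylthio member. For the fluoro diene the figure is a reaction energy of -44.4 kcal/mol in electronic energy between the separate, relaxed molecules of the two sides at ωB97M-V/def2-TZVP//B3LYP-D3(BJ)/def2-SVP in the gas phase for the fluoro member. The trifluoromethyl diene stands at a reaction energy of -45.4 kcal/mol in electronic energy between the separate, relaxed molecules of the two sides at ωB97M-V/def2-TZVP//B3LYP-D3(BJ)/def2-SVP in the gas phase for the trifluoromethyl member.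

Next come the two new bonds: how evenly do they form? The bond orders are of Wiberg's kind, in the IAO basis, at B3LYP-D3(BJ)/def2-SVP. The transition state is early in all seven members, and the two forming bonds have made 36% of their change in bond order on average at the transition state of the methoxy member. C2-C7 at the transition state of the methoxy member, 2.09 Å, is shorter than C4-C8, 2.42 Å, with a synchronicity of 0.77 at the transition state of the methoxy member. Turning to the methylthio member, C4-C8 at the transition state of the methylthio member, 2.42 Å, is longer than C2-C7, 2.09 Å, with a synchronicity of 0.77 at the transition state of the methylthio member. C2-C7 at the transition state of the fluoro member, 2.06 Å, is shorter than C4-C8, 2.54 Å, with a synchronicity of 0.69 at the transition state of the fluoro member. In the nitro member the optimised structure has C4-C8 at 2.48 Å and C2-C7 at 2.10 Å at the transition state of the nitro member, with a synchronicity of 0.75 at the transition state of the nitro member. The three remaining members show a synchronicity of 0.70 at the transition state of the methyl member, a synchronicity of 0.73 at the transition state of the bromo member and a synchronicity of 0.70 at the transition state of the trifluoromethyl member.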